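We stand at the board and begin at the reactant end of the path, where every bond is still as drawn on the left of the step: `C/C(F)=[C:8](/[NH2+:7]c1ccc(C#N)cc1)[O-:5].[OH2:1]>>C/C(F)=[C:8](/[NH:7]c1ccc(C#N)cc1)[OH:5].[OH2:1]`. The step drawn here, read from left to right, is a proton transfer step of an addition of a nitrogen nucleophile to a heterocumulene (the proton moves in the zwitterion over one relay molecule).

Let us read the left side with care. C8 is doubly bonded to the carbon that carries the fluorine and the methyl group, and C8 also bears two heteroatoms. O5 has a negative formal charge. N7 has a positive formal charge, and it bears H7 and a benzene ring with a cyano group. Beside this molecule stands one water molecule, with O1 as its oxygen and H1 as one of its hydrogens.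

Now the right side. N7 is neutral and has lost H7. O5 is neutral and carries the former H1. The water is there again, with the former H7 on O1 in the place of H1, so O1 takes up one hydrogen and gives away another. Two bonds form, H7-O1 and O5-H1. Two bonds break, H7-N7 and O1-H1. Both formal charges are gone on the right.

Several things are open, and we take them up as the path brings us to them. We need a common footing for energies and bonds. The level is B3LYP-D3(BJ)/ma-def2-SVP (with p functions on hydrogen) in a conductor-like polarizable continuum model of water and the energies are given in electronic energy, unless something else is named; a barrier is counted from the complex of the two partners; the geometries were optimised in that medium too. Bond orders are Wiberg bond orders in the IAO basis.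

The atoms to watch are H7 and H1, along with the four bonds we have named. At 2% of the stretch of the path in which the bonds change the electronic energy at B3LYP-D3(BJ)/ma-def2-SVP (with p functions on hydrogen) in a conductor-like polarizable continuum model of water is 1.1 kcal/mol above the complex of the two partners, with H7-O1 at 1.70 Å (bond order 0.13), O5-H1 at 1.66 Å (0.15), H7-N7 at 1.06 Å (0.74), O1-H1 at 1.00 Å (0.72).

Where does the transition state lie? The transition state comes at 44% of the stretch of the path in which the bonds change. How far have the four bonds come there in bond order? The four forming and breaking bonds have made 39% of their change in bond order at the transition state, on average: by that measure (under 40% early, over 60% late) it is early; where it lies on the way, in per cent of the stretch, is another measure. How high is that saddle point? The calculation finds a barrier in electronic energy above the complex of the two partners at B3LYP-D3(BJ)/ma-def2-SVP (with p functions on hydrogen) in a conductor-like polarizable continuum model of water that comes to 6.1 kcal/mol. Beside it stands a barrier in electronic energy above the complex of the two partners at ωB97M-V/def2-TZVP//B3LYP-D3(BJ)/ma-def2-SVP (with p functions on hydrogen) in a conductor-like polarizable continuum model of water that comes to 7.4 kcal/mol.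

The path runs in one stage. Do the bonds change together or one after the other? Along the path H7-N7 and O5-H1 change together, along the path H7-N7 and O1-H1 change together, and along the path O5-H1 and O1-H1 change together. What of the two bonds at H7, namely H7-N7 and H7-O1? H7-O1 and H7-N7 are about equally far along at the transition state. And the two bonds at H1, namely O5-H1 and O1-H1? O5-H1 and O1-H1 are about equally far along at the transition state.

We move on to O5-H1 and H7-O1, the two bonds that form, and to H7-N7 and O1-H1, the two that break. At 75% of the stretch of the path in which the bonds change the electronic energy at B3LYP-D3(BJ)/ma-def2-SVP (with p functions on hydrogen) in a conductor-like polarizable continuum model of water is 8.8 kcal/mol below the complex of the two partners, with H7-O1 at 0.99 Å (bond order 0.74), O5-H1 at 1.00 Å (0.68), H7-N7 at 1.72 Å (0.13), O1-H1 at 1.55 Å (0.18). At 75% of that stretch the path is not yet at its end: the energy there lies 6.6 kcal/mol above the minimum at the product end of the path. The calculation gives a reaction energy of -15.4 kcal/mol in electronic energy between the minima at the two ends of the path at B3LYP-D3(BJ)/ma-def2-SVP (with p functions on hydrogen) in a conductor-like polarizable continuum model of water.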